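Student: How high is the barrier of this step, `CC(C)/[CH:4]=[S+:3]/[O-:2].Clc1ccc([C:9]#[CH:5])cc1>>CC(C)[C@@H:4]1[S:3][O:2][CH:5]=[C:9]1c1ccc(Cl)cc1`, and how far does that figure change from one computed setting to another?

Tutor: The ring in which the bonds change has five atoms at the saddle point: C4, S3, O2, C5 and C9. Let us build it from the two molecules on the left. In the first, C4 carries a hydrogen and an isopropyl group and is double-bonded to S3, and S3 in turn carries O2. The formal charges are plus on S3 and minus on O2, so C4, S3 and O2 make a chain of three atoms with both charges on it. The second molecule is an alkyne. C5 is its terminal carbon, with a hydrogen on it, and C9 is its inner carbon, bonded to a benzene ring that has a chlorine para to the alkyne.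

Now read the right-hand side. C4 is bonded to C9 and O2 is bonded to C5, so each end of the chain has taken one alkyne carbon: the carbon end has the aryl-bearing carbon, and the oxygen end has the terminal one. C4-C9 forms and O2-C5 forms, and these are the two new bonds of the step. Sulfur stays in the chain, between C4 and O2. C4-S3 drops to a single bond, and C9-C5 drops to a double bond that lies within the new ring. S3-O2 is drawn single on both sides. The formal charges are gone from the product. C4 now bears four different groups, a hydrogen, the isopropyl group, S3 and C9, and it is drawn as one stereocentre.

That settles what has to happen. What remains is what it costs to reach the saddle point.

Each number in a solvent rests on single points at the gas-phase geometries, in electronic energy at B3LYP-D3(BJ)/def2-SVP, and is set against the gas phase; the barrier is counted from the complex of the two partners; up to 0.5 kcal/mol counts as about the same.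

For this step the calculation finds a barrier of 18.0 kcal/mol in the gas phase.

In the conductor-like model acetonitrile raises the barrier by 1.9 kcal/mol and toluene raises it by 1.0 kcal/mol.

In SMD acetonitrile raises the barrier by 1.4 kcal/mol and toluene raises it by 0.6 kcal/mol.

Which of the two continuum models is used, the conductor-like one or SMD, moves the barrier by no more than 0.5 kcal/mol for either solvent.

The charges are IAO charges.

The labelled atoms are C4, S3 and O2 of the chain and C5 and C9 of the alkyne, and at them C4-C9 and O2-C5 form, C4-S3 drops to a single bond and C9-C5 drops to a double bond.

The labelled atoms bear 0.50 e less charge, whatever its sign, at the transition state than at the reactant end of the path.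

In every 100 steps computed alike whose labelled atoms bear over 0.10 e less charge, signs aside, at the transition state, acetonitrile in the conductor-like model lowers the barrier in 31, raises it in 34 and leaves it about the same in 35: this step belongs to the 34 with the higher barrier; in SMD acetonitrile raises this step's barrier. A basis as small as def2-SVP describes oxidised sulfur poorly. On the same geometries the more reliable ωB97M-V/def2-TZVP gives this step a gas-phase barrier of 26.8 kcal/mol.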